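The forecaster could see the drawn structures and the list of changing bonds; no number of the calculation was in its view. The reaction it saw is `[O:7]=[CH:11][C@@H]1CC[C@H]2C(C)(C)CCC[C@@]2(C)[C@@H]1CC=C(C=O)C=O.C1CC[C@H]([N:10]1[C:5]1=[CH:3]CCCC1)[C:2]([OH:6])=O>>C(C=C(C=O)C=O)[C@@H]1[C@H]([C@H:11]([C@H:3]2CCCC/[C:5]2=[N+:10]2/[C@@H](CCC2)[C:2](=O)[O-:6])[OH:7])CC[C@H]2C(CCC[C@]21C)(C)C`. What happens here is an addition of a proline enamine to an aldehyde. C11 is the carbon of the aldehyde group on the ring of the substrate, and O7 is its oxygen. In the cyclohexanone proline enamine, C3 and C5 are the two ring carbons of the double bond, N10 is bonded to C5, and O6 and H6 belong to the carboxylic acid group. Across the arrow C11-C3 forms, O7-H6 forms and H6-O6 breaks, while C5-C3 drops to a single bond, N10-C5 becomes a double bond and C11-O7 drops to a single bond. The product bears a positive formal charge on N10 and a negative one on O6.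

The forecaster pictured one event in which C3 adds to C11 while the acid hands H6 to O7. The forecaster reasoned that a bare negative charge on O7 should be intolerable, so H6 should move along with the forming carbon-carbon bond. The forecaster expected H6 to be shared between O6 and O7, because negative charge on O7 should draw the proton toward it. The forecaster expected a short C11-C3 distance at the transition state, because the addition of two neutral partners should need real pyramidalization and charge build-up. The forecaster thought that a product with separated charges pointed to a late transition state. The forecaster reasoned that the branched ring carbon beside the aldehyde and the cyclohexene ring should raise the barrier, and that acid activation of the carbonyl should lower it. The forecaster assumed that locking the ring would add an entropy cost to the electronic barrier.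

The energies and geometries were obtained with a neural network potential, OrbMol v2. Throughout, the measure is gas-phase free energy (298 K, 1 atm, Grimme's treatment of low modes), from the complex of the two partners, unless noted. The energy balance of the step is a 2.0 kcal/mol reaction energy from one end of the path to the other. This step carries a 17.5 kcal/mol barrier. The blind forecast of 14.0 kcal/mol for the barrier ended up 3.5 kcal/mol too low. A single initial conformer stands behind the barrier.

The new carbon-carbon bond in the product has a C11-C3 separation of 1.57 Å at the path's end. The optimised saddle point has C11-C3 measuring 2.04 Å at the saddle. The guess of 1.98 Å for C11-C3 turned out 0.06 Å too short.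

The Wiberg bond orders were computed with GFN2-xTB. Around the enamine carbons the saddle point carries a C11-C3 bond order of 0.40 in the transition state, a C5-C3 bond order of 1.35 and an N10-C5 bond order of 1.36. The two oxygen-bearing carbons show a C11-O7 bond order of 1.41 and an O6-C2 bond order of 1.25. The moving hydrogen shows an H6-O6 bond order of 0.59 and an O7-H6 bond order of 0.24.

The acid group of the reactant has H6-O6 measuring 0.98 Å at the path's start, and the hydroxyl group of the product has an O7-H6 length of 0.99 Å at the product end. H6-O6 at the saddle, 1.08 Å, is shorter than O7-H6, 1.38 Å. The blind guess of 1.30 Å for O7-H6 in the transition state proved 0.08 Å too short. The potential aims to copy ωB97M-V with def2-TZVPD. To agree with DFT on similar steps, the energy of the saddle point was lowered by three tenths of a kcal/mol.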